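How high is the pass that separates the two sides of `CCC[C:9]#[N+:3][N-:2][C:5](C)=[C:4](C)[CH3:10]>>CCC/[CH:9]=[N:3]/[N:2]=[C:5](/C)[C:4](C)=[CH2:10]`?

As drawn, from left to right, this step is a [1,6] shift of hydrogen from a methyl group, cis to the dipole on the far carbon of the vinyl group, to the nitrile carbon of an N-vinyl nitrile imine, giving an azine. This shift is one of two rival steps of this nitrile imine, and this calculation does not show it to beat the other, ring closure to a 4H-pyrazole.

What does the drawing show around the reacting atoms? C9 carries a propyl chain and stands in a triple bond to N3. N3 bears the formal positive charge and N2 the formal negative one. N2 is joined to C5, which carries a methyl group and stands in a double bond to C4. C4 carries a second methyl group beside the one that holds C10.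

Which bonds have to change? H10 moves from C10 to C9, so H10-C10 breaks and H10-C9 forms. The multiple bonds shift as well: C10-C4 rises to a double bond, C5-N2 rises to a double bond, C4-C5 drops to a single bond, and N3-C9 is drawn triple on the left and double on the right.

By bond order is meant the Wiberg bond order in the IAO basis, by charge the IAO charge, at B3LYP-D3(BJ)/def2-SVP. How long are the two bonds to H10 at the transition state? The optimised structure has lengths of 1.39 Å for H10-C9 and 1.34 Å for H10-C10 at the transition state. For comparison, the minima supply H10-C10 measuring 1.11 Å at the reactant end of the path and H10-C9 measuring 1.11 Å at the product end of the path.

How far has each of these bonds come? H10-C9 has made 45% of its change in bond order at the transition state, and H10-C10 has made 47% of its change in bond order. Between the two, at the transition state, H10-C10 and H10-C9 are about equally far along.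

Where between reactant and product does the saddle point lie? The transition state is central, and the path has a single stage.

What of the heavy atoms between C10 and C9? The carbon end of this chain has a bond order of 1.28 for C10-C4 at the transition state and a bond order of 1.45 for C4-C5. The nitrogen end has a bond order of 1.30 for C5-N2, a bond order of 1.36 for N3-N2 and a bond order of 1.97 for N3-C9.

Does the travelling hydrogen change its charge on the way? The calculation has a charge of 0.12 e on H10 at the reactant end of the path and a charge of 0.12 e on H10 at the transition state. The carbon giving it up shows a charge of -0.39 e on C10 at the reactant end of the path and a charge of -0.35 e on C10 at the transition state. The carbon receiving it shows a charge of -0.05 e on C9 at the reactant end of the path and a charge of 0.01 e on C9 at the transition state.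

How high, then, is the pass? Energies are given in electronic energy at ωB97M-V/def2-TZVP//B3LYP-D3(BJ)/def2-SVP in the gas phase and a barrier is counted from the minimum at the reactant end of the path, unless something else is named. The climb comes out as a barrier of 22.2 kcal/mol in electronic energy above the minimum at the reactant end of the path at ωB97M-V/def2-TZVP//B3LYP-D3(BJ)/def2-SVP in the gas phase.

Where does the step end? The calculation closes it with a reaction energy of -30.1 kcal/mol in electronic energy between the minima at the two ends of the path at ωB97M-V/def2-TZVP//B3LYP-D3(BJ)/def2-SVP in the gas phase.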